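Nothing here goes on trust, so the structures come first, atom by atom. At the reactant end of the path stand two separate molecules, and the whole change as drawn is this: `C/[N+:6]([CH2-:8])=[CH:5]\[C:2](C)=O.C/[CH:9]=[CH:1]/OC(F)(F)F>>C[N:6]1[CH2:8][C@@H:1](OC(F)(F)F)[C@H:9](C)[C@H:5]1[C:2](C)=O`. As drawn, from left to right, this step is a 1,3-dipolar cycloaddition of an azomethine ylide to an alkene.

Take the first molecule, `[CH2-:8]/[N+:6](C)=[CH:5]/[C:2](C)=O`. Its formal positive charge sits on N6, which carries a methyl group and is drawn double to C5. Its formal negative charge sits on C8, a methylene end joined to N6. C5 holds one hydrogen and is joined to C2, a carbonyl carbon that bears a methyl group. The second molecule, `C/[CH:9]=[CH:1]/OC(F)(F)F`, is an alkene: C9 bears a methyl group, C1 bears a trifluoromethoxy group through its oxygen, and C9-C1 is drawn double.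

Now set these beside the product, `C[C:2](=O)[C@@H:5]1[C@@H:9](C)[C@H:1](OC(F)(F)F)[CH2:8][N:6]1C`. Its five-membered ring holds one nitrogen and four carbons, and the formal charges are gone as drawn. Two bonds form: C5-C9 and C8-C1. C9-C1 and C5-N6 each drop to a single bond. Check the count against the drawing: C8 has gained C1 as a neighbour and kept N6, while C5 has gained C9 and kept N6 and C2. The methyl group on N6 and the trifluoromethoxy group on C1 stay where they are.

The drawing ends there, and from here the calculation has to speak, in terms that are stated plainly. What follows is electronic energy at B3LYP-D3(BJ)/def2-SVP in the gas phase, with each barrier counted from the complex of the two partners, wherever nothing else is named. Bond orders are Wiberg bond orders in the IAO basis.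

How far is C5 from C9, and C8 from C1, at a point close to the start of the changes? 3% into the stretch of the path in which the bonds change, the electronic energy at B3LYP-D3(BJ)/def2-SVP in the gas phase stands at 6.0 kcal/mol above the complex of the two partners; C5-C9 is 2.86 Å long (bond order 0.05), C8-C1 is 2.79 Å long (0.06).

And where does the transition state lie? The transition state is reached at 42% of the stretch of the path in which the bonds change.

How high is it? The climb comes out as a barrier that comes to 11.4 kcal/mol above the complex of the two partners, in electronic energy at B3LYP-D3(BJ)/def2-SVP in the gas phase. Beside it stands a barrier that comes to 11.8 kcal/mol above the complex of the two partners, in electronic energy at ωB97M-V/def2-TZVP//B3LYP-D3(BJ)/def2-SVP in the gas phase. The optimised transition state is exo, with the C2 carbonyl group s-cis to the reacting C5-N6 double bond. Endo and exo go by the alkene's methyl group here, and not by its ether group.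

How far have the two forming bonds come there? The two forming bonds have made 30% of their change in bond order at the transition state, on average: by that measure (under 40% early, over 60% late) it is early; where it lies on the way, in per cent of the stretch, is another measure. The path has a single stage.

Back to the same atoms, then: what lies between C5 and C9, and between C8 and C1, close to the close of the stretch? 99% into the stretch of the path in which the bonds change, the electronic energy at B3LYP-D3(BJ)/def2-SVP in the gas phase stands at 28.2 kcal/mol below the complex of the two partners; C5-C9 is 1.74 Å long (bond order 0.87), C8-C1 is 1.55 Å long (0.96).

The path goes on beyond the point at 99% of that stretch: the energy there is still 12.9 kcal/mol above the minimum at the product end of the path. The calculation finds a -41.1 kcal/mol reaction energy between the minima at the two ends of the path, in electronic energy at B3LYP-D3(BJ)/def2-SVP in the gas phase. For steps of this kind the more reliable ωB97M-V/def2-TZVP puts the reaction energy about 9 kcal/mol lower than B3LYP-D3(BJ)/def2-SVP does, which would make it about -50 kcal/mol for this step.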